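The reaction `C=[C-:8][N@H+:2](N)[CH:7]=C>>C=[C:8]([CH:7]=C)[NH:2]N` starts from a nitrogen, N2, that is bonded to two alkenyl carbons, C8 and C7. A carbon-carbon bond forms and a carbon-nitrogen bond breaks: this pattern the step shares with the other members of its class, steps that start from one molecule, all from a public data set, all recomputed alike. In the steps of one class the same bonds change and the same ones share an atom; the members have at most 10 non-hydrogen atoms. In the reactant, N2 carries a formal positive charge, and its four substituents are a hydrogen, an amino group, C8 and C7. C8 carries the formal negative charge; it bears no hydrogen, and its remaining neighbour is a terminal methylene carbon, joined to it by a double bond. C7 bears one hydrogen and a double bond to a terminal methylene carbon of its own. The two formal charges stand on neighbouring atoms, N2 and C8, and the molecule as a whole is neutral. In the step, C7 with its hydrogen and its methylene end passes from N2 to C8: the N2-C7 bond breaks and the C8-C7 bond forms. At the saddle point, C7, C8 and N2 form a ring of three atoms. The new C8-C7 bond makes the product a neutral conjugated diene, in which C8 bears N2, C7 and a methylene end, and N2 bears a hydrogen, the amino group and C8. Barriers from the minimum at the reactant end of the path, in electronic energy, in the gas phase, on geometries optimised at B3LYP-D3(BJ)/def2-SVP. Between B3LYP-D3(BJ)/def2-SVP and ωB97M-V/def2-TZVP this step's barrier moves by +4.8 kcal/mol: from 14.4 kcal/mol to 19.2 kcal/mol. The class's own record, 155 steps computed alike: a median move of +0.3 kcal/mol, eight of ten from -5.1 kcal/mol to +6.3 kcal/mol: this step lies inside that span. The class's median move is small, +0.3 kcal/mol, so it is the allowance that counts; for a next step of this class computed alike, add the class's median to its barrier at B3LYP-D3(BJ)/def2-SVP and allow 6.0 kcal/mol either way for the barrier at ωB97M-V/def2-TZVP: eight of ten or more of the counted steps lay inside. Taken as it is, this step's barrier at B3LYP-D3(BJ)/def2-SVP misses the one at ωB97M-V/def2-TZVP by 4.8 kcal/mol; the class's median added gives a sum of 14.7 kcal/mol, 4.5 kcal/mol away: within the allowance. This step is itself among the 155 steps counted.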